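`[SH-:7].C[N+:3](C)(C)[CH2:8]c1ccc(F)cc1`

Notes to self, to reread cold. Two bonds matter here: S7-C8 forms and C8-N3 breaks, in the reaction `[SH-:7].C[N+:3](C)(C)[CH2:8]c1ccc(F)cc1>>Fc1ccc([CH2:8][SH:7])cc1.C[N:3](C)C`. As drawn, from left to right, this step is a bimolecular nucleophilic substitution at an onium salt by an anion.

Start from the left side. S7 is a sulfur anion carrying one hydrogen and the negative charge. The other reactant carries the positive charge on N3, which has four carbon neighbours: three methyl groups and the methylene carbon C8. C8 is bonded to N3, to two hydrogens and to a six-membered benzene ring, and that ring has fluorine on the carbon para to C8. Now the right side. S7 is bonded to C8, keeps its hydrogen and is neutral as drawn. N3 has its three methyl groups left and is neutral as drawn too. One negative and one positive charge go in, and two neutral molecules come out. The ring, the fluorine and the three methyl groups carry through unchanged as drawn. So everything to follow sits on three atoms: S7, C8 and N3. The atom to keep an eye on is C8, the one atom shared by both changing bonds.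

Conventions for what follows, in two lines. For the energies, read every energy as electronic energy at B3LYP-D3(BJ)/ma-def2-SVP (with p functions on hydrogen) in a conductor-like polarizable continuum model of acetonitrile unless the sentence names something else, and every barrier as measured from the complex of the two partners; the geometries were optimised in that medium too. Bond orders are Wiberg bond orders in the IAO basis.

Take the two distances from C8, to S7 and to N3. Once 3% of the stretch of the path in which the bonds change lies behind, the electronic energy at B3LYP-D3(BJ)/ma-def2-SVP (with p functions on hydrogen) in a conductor-like polarizable continuum model of acetonitrile has come to 8.4 kcal/mol above the complex of the two partners; S7-C8 measures 3.01 Å (bond order 0.05), C8-N3 measures 1.65 Å (0.82).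

The top of the path is the next thing to pin down. Where does the transition state lie? 49% of the stretch of the path in which the bonds change lies before the transition state. How high does it stand? In the calculation that point comes with a barrier of 22.5 kcal/mol at B3LYP-D3(BJ)/ma-def2-SVP (with p functions on hydrogen) in a conductor-like polarizable continuum model of acetonitrile, in electronic energy, above the complex of the two partners. Beside it stands a barrier of 28.2 kcal/mol at ωB97M-V/def2-TZVP//B3LYP-D3(BJ)/ma-def2-SVP (with p functions on hydrogen) in a conductor-like polarizable continuum model of acetonitrile, in electronic energy, above the complex of the two partners. How far has the bond order changed at that point? The two forming and breaking bonds have made 52% of their change in bond order at the transition state, on average: by that measure (under 40% early, over 60% late) it is central; where it lies on the way, in per cent of the stretch, is another measure. The path has a single stage.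

Now the product side of the transition state, with the same two distances from C8. Once 73% of the stretch of the path in which the bonds change lies behind, the electronic energy at B3LYP-D3(BJ)/ma-def2-SVP (with p functions on hydrogen) in a conductor-like polarizable continuum model of acetonitrile has come to 18.0 kcal/mol above the complex of the two partners; S7-C8 measures 2.29 Å (bond order 0.70), C8-N3 measures 2.46 Å (0.12).

At 73% of that stretch the path is not yet at its end: the energy there lies 17.2 kcal/mol above the minimum at the product end of the path. The calculation finds a reaction energy of 0.8 kcal/mol at B3LYP-D3(BJ)/ma-def2-SVP (with p functions on hydrogen) in a conductor-like polarizable continuum model of acetonitrile, in electronic energy, between the minima at the two ends of the path. On the same geometries ωB97M-V/def2-TZVP gives this step a reaction energy of -3.5 kcal/mol. Whether the step is uphill or downhill therefore depends on the level.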